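Bonds at stake in `C[C@@:8]1(c2ccc([N+](=O)[O-])cc2)[CH:9]=[CH:7][CH2:1][S:2]1(=O)=O>>C/[C:8](c1ccc([N+](=O)[O-])cc1)=[CH:9]/[CH:7]=[CH2:1].O=[S:2]=O`: C8-S2 and C1-S2 both break, and those are the only two bonds that go. Nothing new forms between atoms that were unconnected. C8-C9 rises to a double bond, C7-C1 rises to a double bond, and C9-C7 drops to a single bond. The drawn reactant holds a ring of five atoms, with the sulfur carrying two oxygens. C8 and C1 are the two carbons joined to sulfur; C8 also bears a methyl group and a benzene ring with a nitro group, and C1 is a plain methylene.

As drawn, from left to right, this step is a cheletropic loss of sulfur dioxide from a 3-sulfolene to a diene.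

Note to self: a barrier is a difference between two energies. The top is the same saddle point in every number below, and the bottom and the way the energy is obtained have to be written down each time. How high is it? From which minimum is it counted? What becomes of the number when the geometries stay and the energy is taken at another level? And when a continuum medium comes in?

The convention for what comes: unless something else is named, an energy here is an electronic energy at ωB97M-V/def2-TZVP on geometries from B3LYP-D3(BJ)/def2-SVP in the gas phase, and a barrier is counted from the reactant at its lowest located minimum. For this saddle point the calculation gives a 32.4 kcal/mol barrier in electronic energy above the reactant at its lowest located minimum at ωB97M-V/def2-TZVP//B3LYP-D3(BJ)/def2-SVP in the gas phase.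

One molecule goes in, so there are no partners to separate. The reactant still offers two starting points: its lowest minimum, and the minimum reached by walking down from the saddle point toward the reactant side. The same saddle point then carries a 32.1 kcal/mol barrier in electronic energy above the minimum at the reactant end of the path at ωB97M-V/def2-TZVP//B3LYP-D3(BJ)/def2-SVP in the gas phase.

Now the level, with the geometries untouched.

The barrier in electronic energy above the reactant at its lowest located minimum in the gas phase, always with the saddle point and the minima on both sides as optimised at B3LYP-D3(BJ)/def2-SVP, comes to 18.4 kcal/mol at B3LYP-D3(BJ)/def2-SVP, 27.2 kcal/mol at M06-2X/6-311+G(d,p), 28.8 kcal/mol at M06-2X/6-31G(d) and 32.4 kcal/mol at ωB97M-V/def2-TZVP.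

What does each of the two other levels change against the one that produced the geometries? Going from B3LYP-D3(BJ)/def2-SVP to M06-2X/6-311+G(d,p)//B3LYP-D3(BJ)/def2-SVP, in electronic energy in the gas phase, raises the barrier, counted from the reactant at its lowest located minimum, by 8.8 kcal/mol. Beside that, going from B3LYP-D3(BJ)/def2-SVP to M06-2X/6-31G(d)//B3LYP-D3(BJ)/def2-SVP, in electronic energy in the gas phase, raises the barrier, counted from the reactant at its lowest located minimum, by 10.4 kcal/mol.

Last among the settings, the continuum media, each with two models. Going from the gas phase to a conductor-like polarizable continuum model of acetonitrile at B3LYP-D3(BJ)/def2-SVP, in electronic energy, raises the barrier, counted from the reactant at its lowest located minimum, by 1.1 kcal/mol, and going from the gas phase to the SMD (solvation model based on density) continuum model of acetonitrile at B3LYP-D3(BJ)/def2-SVP, in electronic energy, raises the barrier, counted from the reactant at its lowest located minimum, by 1.2 kcal/mol. Then going from the gas phase to a conductor-like polarizable continuum model of toluene at B3LYP-D3(BJ)/def2-SVP, in electronic energy, moves the barrier, counted from the reactant at its lowest located minimum, by 0.6 kcal/mol, which counts as about the same, and going from the gas phase to the SMD (solvation model based on density) continuum model of toluene at B3LYP-D3(BJ)/def2-SVP, in electronic energy, moves the barrier, counted from the reactant at its lowest located minimum, by 0.5 kcal/mol, which counts as about the same.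

Where does the step lead? On the far side stand the diene `C=C/C=C(/C)c1ccc([N+](=O)[O-])cc1` and `O=S=O`. The calculation puts the step at a reaction energy of 10.2 kcal/mol in electronic energy between the minima at the two ends of the path at ωB97M-V/def2-TZVP//B3LYP-D3(BJ)/def2-SVP in the gas phase. Written down beside it goes a reaction energy of -1.3 kcal/mol in electronic energy between the minima at the two ends of the path at B3LYP-D3(BJ)/def2-SVP in the gas phase.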